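`C[CH:5]=[O:7].C[CH:8](O)[NH2:3]`

Let us put the bonds on the board. Two bonds have to be made: H8-C5 forms and H3-O7 forms. Two have to go: C8-H8 breaks and N3-H3 breaks. The whole step, with labels, is `C[CH:5]=[O:7].C[CH:8](O)[NH2:3]>>[H]/[N:3]=[C:8](/C)O.C[CH2:5][OH:7]`.

We have two molecules. One is `C[CH:5]=[O:7]`, where C5 carries a methyl group and a double bond to O7. The other is `C[CH:8](O)[NH2:3]`, where C8 carries a methyl group, a hydroxyl group, the hydrogen H8 and the nitrogen N3, and N3 in turn carries H3. On the product side we read `[H]/[N:3]=[C:8](/C)O` and `C[CH2:5][OH:7]`. So two hydrogens change hands. H8 goes from carbon to carbon, H3 goes from nitrogen to oxygen. In the drawn structures C8-N3 rises to a double bond, and C5-O7 drops to a single bond.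

Now we count the atoms that take part: C5, O7, H3, N3, C8, H8, and back to C5. That makes a ring of six atoms at the transition state.

What is open? Where on the path does the transition state lie? Do the two hydrogens travel in one stage, or in two? Which of the four bonds has come further at the top? And how high is the top?

Before we read anything along the path we fix our terms. For the bonds, the charges are IAO charges and the bond orders are of Wiberg's kind, in the IAO basis. For the energies, unless something else is named, an energy here is an electronic energy at B3LYP-D3(BJ)/def2-SVP in the gas phase, and a barrier is counted from the complex of the two partners.

We start on the reactant side of the top and look at the two hydrogens, each between its old partner and its new one. The calculation finds that at 49% of the stretch of the path in which the bonds change the electronic energy at B3LYP-D3(BJ)/def2-SVP in the gas phase is 24.3 kcal/mol above the complex of the two partners, with H8-C5 at 1.56 Å (bond order 0.22), H3-O7 at 1.59 Å (0.12), C8-H8 at 1.19 Å (0.70), N3-H3 at 1.04 Å (0.79).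

Where is the top from there? According to the calculation, the transition state lies at 64% of the stretch of the path in which the bonds change. On the same matter, judged by how far the bond changes have come, the transition state is central.

Next we compare the carbon-to-carbon transfer with the nitrogen-to-oxygen transfer at that very point. For the two bonds being made, the calculation finds that at the transition state, H3-O7 is less advanced than H8-C5. For the two bonds being given up, C8-H8 is further along than N3-H3 at the transition state. Within the transfer of H3 itself, at the transition state, N3-H3 and H3-O7 are about equally far along.

Is there a resting place between the two transfers? The calculation says that along the path the bonds change in one stage.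

Now the height. For the climb the calculation gives a barrier of 31.1 kcal/mol in electronic energy above the complex of the two partners at B3LYP-D3(BJ)/def2-SVP in the gas phase. On the same geometries it gives a barrier of 38.7 kcal/mol in electronic energy above the complex of the two partners at ωB97M-V/def2-TZVP//B3LYP-D3(BJ)/def2-SVP in the gas phase.

What remains is the product end of the path. There we look once again at H8 and H3, at the distance of each to the atom it has left and to the atom it has reached, and at the energy that goes with it. The calculation finds that at 99% of the stretch of the path in which the bonds change the electronic energy at B3LYP-D3(BJ)/def2-SVP in the gas phase is 8.0 kcal/mol above the complex of the two partners, with H8-C5 at 1.09 Å (bond order 0.90), H3-O7 at 1.00 Å (0.71), C8-H8 at 1.89 Å (0.05), N3-H3 at 1.60 Å (0.17).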